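Two bonds have to be made in `[CH2:8]=[N+:4]=[N-:1].C[Si](C)(C)[C:5](C)=[CH2:7]>>C[Si](C)(C)[C@:5]1(C)[N:1]=[N:4][CH2:8][CH2:7]1`: C8-C7 forms between the methylene carbon of the diazo compound and the methylene end of the alkene, and N1-C5 forms between the terminal nitrogen of the diazo compound and the other alkene carbon. No bond has to be broken outright: C8-N4 drops to a single bond, and C7-C5 drops to a single bond. As drawn, from left to right, this step is a 1,3-dipolar cycloaddition of a diazo compound to an alkene. The diazo compound `[CH2:8]=[N+:4]=[N-:1]` is diazomethane, a chain of three heavy atoms: C8 carries two hydrogens and is doubly bonded to N4, N4 carries the formal positive charge, and N1, at the other end of the chain, carries the formal negative charge. On this partner the reacting carbon C8 bears hydrogens alone, and N1 bears no substituent at all. The alkene `[CH2:7]=[C:5](C)[Si](C)(C)C` has its double bond between C5 and C7. C7 is a methylene carbon with two hydrogens and no other substituent. C5 bears two groups, a methyl group and a trimethylsilyl group; the silicon atom thus stands directly on a reacting carbon and carries three methyl groups of its own. In the pairing as drawn, C8 meets C7, the carbon that bears hydrogens alone, and N1 meets C5, the carbon that bears the silicon atom. At the saddle point the reacting atoms C8, N4, N1, C5 and C7 form a ring of five atoms. The product `C[C@:5]1([Si](C)(C)C)[CH2:7][CH2:8][N:4]=[N:1]1` is a neutral ring of five atoms, read round as C5, N1, N4, C8, C7 and back to C5. Neither formal charge remains in its drawing. N1 and N4 are joined by a double bond in this ring, as they are in the drawing of the diazo compound. C7 and C8 are both methylene carbons in the product and stand side by side in the ring, with C8 attached to N4 and C7 attached to C5. C5 carries four different substituents there, namely N1, C7, the methyl group and the trimethylsilyl group, and it is drawn with one defined configuration. A bond's progress is the share made of its change in Wiberg bond order from end to end of the path; the energies, electronic, in the gas phase, at B3LYP-D3(BJ)/def2-SVP, count from the complex of the two partners. 15.7 kcal/mol up to the saddle point, -30.5 kcal/mol from end to end of the path. The saddle point has C8-C7 at 2.21 Å (bond order 0.37) and N1-C5 at 2.39 Å (bond order 0.26). On the mean the two forming bonds have come 31% of their way at the saddle point; the 657 steps of its class computed alike show a median of 34%, eight of ten between 27% and 39%: this step lies inside that span. Up to a reaction energy of -23.3 kcal/mol, their median, these steps make up the more downhill half, with saddle points at a median of 32%; the other half at 37%: in this class the bonds have come less far at the saddle points of the more downhill steps; this step is of the more downhill half. Three classes, computed alike and ordered by their median reaction energies, each with that median and, behind it, the median of how far the bonds have come at its saddle points: 118 steps of the kind a 1,3-dipolar cycloaddition of a nitrile oxide to an alkyne: -76.2 kcal/mol, 18%; this step's own class, 657 steps: -23.3 kcal/mol, 34%; 54 steps of the kind an ester pyrolysis (syn elimination of an acid from a carboxylic or carbonic ester): +9.6 kcal/mol, 53%. On a next step of this step's class allow for 7 points to either side of the class's median: eight of ten or more of its steps lie within that; less far the more downhill that next step is. At the more reliable ωB97M-V/def2-TZVP the median reaction energy for this step's class would be about -31 kcal/mol in place of -23.3 kcal/mol.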